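`CO[c:7]1[cH:4][cH:8]oc(=O)[cH:1]1.CS[C:5]#[C:9]C`

A methoxy group on C7 stands next to the reacting atom C1, a methylthio group stands on the reacting atom C5, and a methyl group stands on the reacting atom C9, in the step drawn as `CO[c:7]1[cH:4][cH:8]oc(=O)[cH:1]1.CS[C:5]#[C:9]C>>CO[C:7]1=[CH:4][C@@H:8]2OC(=O)[C@H:1]1[C:9](C)=[C:5]2SC`. The step drawn here, read from left to right, is a Diels-Alder reaction of a 2-pyrone with an alkyne. The pyrone, `CO[c:7]1[cH:4][cH:8]oc(=O)[cH:1]1`, is a six-membered ring of five carbons and one oxygen, with a carbonyl group on a carbon next to that oxygen. In this ring C1 is bonded to the carbonyl carbon and to C7, and C8 is bonded to the ring oxygen and to C4; C1 and C8 each carry one hydrogen. The alkyne, `C[C:9]#[C:5]SC`, is an open chain whose triple bond is C9-C5. The product, `CO[C:7]1=[CH:4][C@@H:8]2OC(=O)[C@H:1]1[C:9](C)=[C:5]2SC`, is a bridged bicycle with C1 and C8 as its bridgeheads. Three two-atom bridges link them: C7 and C4, C9 and C5, and the carbonyl carbon with the ring oxygen. Two bonds form, C1-C9 and C8-C5, and no bond breaks. C1-C7 drops to a single bond, C4-C8 drops to a single bond, and C7-C4 rises to a double bond. C9-C5 is a double bond in the product. Each reaction energy is taken between the separate, relaxed molecules of the two sides; the energies are electronic, in the gas phase; both levels are run on one set of geometries, from B3LYP-D3(BJ)/def2-SVP. This step's reaction energy is -31.0 kcal/mol at M06-2X/def2-TZVP and -36.8 kcal/mol at ωB97M-V/def2-TZVP: a shift of -5.8 kcal/mol. For this class (389 counted steps), shifts run from -5.9 kcal/mol to -4.3 kcal/mol in eight cases of ten, with a median of -4.9 kcal/mol; this step, one of those counted, lies inside that span. On a further step of the class, its reaction energy at M06-2X/def2-TZVP less 4.9 kcal/mol stands for the one at ωB97M-V/def2-TZVP, give or take 1.0 kcal/mol, that span's farthest reach from its median; it is the shift's spread that the margin measures: how near either level comes to the true value is another matter. Applied to this step, the rule turns -31.0 kcal/mol into -35.9 kcal/mol (less 4.9 kcal/mol); at ωB97M-V/def2-TZVP the calculation gives -36.8 kcal/mol, 0.9 kcal/mol away, inside the margin.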